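Take the trifluoromethyl member as drawn, `FC(F)(F)[C:4]#[N+:7][S-:6].CN(c1ccccc1)[C:9]#[N:3]>>CN(c1ccccc1)[c:9]1[s:6][n:7][c:4](C(F)(F)F)[n:3]1`. Two bonds have to be made, C4-N3 and S6-C9, and neither of them is present in the reactants. No bond breaks outright: C4-N7 and N3-C9 both remain, each drawn as a triple bond at the outset and as a ring bond in the product. In one reactant the three atoms C4, N7 and S6 form a chain, with a formal positive charge on N7 and a formal negative charge on S6. The other reactant, `CN([C:9]#[N:3])c1ccccc1`, brings C9 and N3, which bridge the two ends of that chain, so a ring closes. Every product as drawn holds a five-membered ring with one sulfur and two nitrogen atoms.

The four members share the second reactant and differ in the group on C4: trifluoromethyl in `FC(F)(F)[C:4]#[N+:7][S-:6]`, difluoromethyl in `FC(F)[C:4]#[N+:7][S-:6]`, methyl in `C[C:4]#[N+:7][S-:6]` and hydrogen in `[CH:4]#[N+:7][S-:6]`. That group sits directly on a carbon that takes up a new bond, and C4 itself lies two bonds from S6 in the chain. In the product the group stays outside the new ring, on the ring carbon between N3 and N7. C9, between S6 and N3 in the ring, keeps its nitrogen with the methyl and phenyl groups in all four members. Three members carry a carbon on C4, and two of those three carry fluorine on that carbon; the hydrogen member carries no carbon there.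

Two questions are open at this stage: how high the barrier stands for each group on C4, and which other quantity changes along with it. Throughout, the level is ωB97M-V/def2-TZVP//B3LYP-D3(BJ)/def2-SVP in the gas phase and the energies are given in electronic energy, unless something else is named; a barrier is counted from the separated molecules. The calculation arranges the four groups in rising order of the barrier in electronic energy above the separated molecules at ωB97M-V/def2-TZVP//B3LYP-D3(BJ)/def2-SVP in the gas phase: the trifluoromethyl member, 5.2 kcal/mol; the difluoromethyl member, 6.4 kcal/mol, and the methyl member, 6.6 kcal/mol, about the same; the hydrogen member, 9.5 kcal/mol. Between them lies a range of 4.3 kcal/mol between the lowest and the highest value of the barrier in electronic energy above the separated molecules at ωB97M-V/def2-TZVP//B3LYP-D3(BJ)/def2-SVP in the gas phase in the series.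

What does the saddle point itself look like from member to member? Here, by bond order is meant the Wiberg bond order in the IAO basis, at B3LYP-D3(BJ)/def2-SVP. How far have the new bonds come? The transition state is early in all four members. Among the fluorine-bearing members, the two forming bonds have made 20% of their change in bond order on average at the transition state of the trifluoromethyl member, and the two forming bonds have made 21% of their change in bond order on average at the transition state of the difluoromethyl member. Among the other two, the two forming bonds have made 21% of their change in bond order on average at the transition state of the methyl member, and the two forming bonds have made 21% of their change in bond order on average at the transition state of the hydrogen member.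

What separates C4 from N3 at that point, member by member? In rising order of the length of C4-N3 at the transition state: the trifluoromethyl member, 1.96 Å; the difluoromethyl member, 2.02 Å, and the hydrogen member, 2.02 Å, about the same; the methyl member, 2.07 Å. And S6 from C9? In rising order of the length of S6-C9 at the transition state: the methyl member, 2.76 Å; the difluoromethyl member, 2.85 Å, and the hydrogen member, 2.86 Å, about the same; the trifluoromethyl member, 3.04 Å. How evenly do the two new bonds change? In rising order of the synchronicity at the transition state: the trifluoromethyl member, 0.61; the hydrogen member, 0.78, and the difluoromethyl member, 0.80, about the same; the methyl member, 0.94. C4-N3 and S6-C9 are about equally far along at the transition state of the methyl member.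

The remaining quantity lies away from the saddle point and concerns the two sides of the step, the reactants and the product. In rising order of the reaction energy in electronic energy between the separate, relaxed molecules of the two sides at ωB97M-V/def2-TZVP//B3LYP-D3(BJ)/def2-SVP in the gas phase: the trifluoromethyl member, -74.1 kcal/mol; the difluoromethyl member, -71.6 kcal/mol; the hydrogen member, -65.5 kcal/mol; the methyl member, -62.5 kcal/mol. Does the reaction energy go along with the barrier here? Among the four members, in four of the five pairs that differ in both, the lower barrier in electronic energy above the separated molecules at ωB97M-V/def2-TZVP//B3LYP-D3(BJ)/def2-SVP in the gas phase goes with the lower reaction energy between the separate, relaxed molecules of the two sides, in the other one with the higher.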